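`C[N-:4][N+:2]#[C:5]C(F)(F)F.CO[CH:1]=[CH2:7]>>CO[C@@H:1]1[N:4](C)[N:2]=[C:5](C(F)(F)F)[CH2:7]1`

`C[N-:4][N+:2]#[C:5]C(F)(F)F.C[CH:1]=[CH2:7]>>C[N:4]1[N:2]=[C:5](C(F)(F)F)[CH2:7][C@@H:1]1C`

Taken from left to right as drawn, each of the two reactions is a 1,3-dipolar cycloaddition of a nitrile imine to an alkene.

The methoxy member and the methyl member differ in one group, the substituent on C1: a methoxy group, bound through its oxygen, in the methoxy member, and a methyl group in the methyl member. On the left-hand side of each reaction stand two molecules. One is the same nitrile imine in both, a chain of N4, N2 and C5 with a methyl group on N4, a trifluoromethyl group on C5, a formal negative charge on N4, a formal positive charge on N2 and a triple bond C5-N2. The other is an alkene with a double bond C7-C1; C7 is a methylene end, and C1 carries the varied group. On the right-hand side of each stands one molecule without formal charges, with a ring of five atoms: C1, N4, N2, C5 and C7. Two bonds are new there, C5-C7 and N4-C1. No link between two atoms is gone; C5-N2 is a double bond on this side, and C7-C1 a single bond. On both sides the varied group sits directly on C1, an atom whose bonds change.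

Reaction energies are ranked with their signs, the more negative being the lower, and not ranked at 1.0 kcal/mol or less apart; right-hand side less left-hand side, taken between the separate, relaxed molecules of the two sides: that is either member's reaction energy; the four reaction energies are electronic energies, computed at B3LYP-D3(BJ)/def2-SVP; the structures of reactants and products were optimised once, in the gas phase, and both media use them. The reaction energies in the gas phase are -70.7 kcal/mol (the methoxy member) and -71.5 kcal/mol (the methyl member); with a difference of 0.8 kcal/mol no lower member is named. For the reaction energy in a conductor-like polarizable continuum model of toluene the calculation returns -70.3 kcal/mol for the methoxy member and -71.4 kcal/mol for the methyl member; the difference comes to 1.1 kcal/mol, and the lower value belongs to the methyl member. The difference, the methyl member's reaction energy less the methoxy member's, is what a formal exchange would cost or give: the methyl member's reaction forwards together with the methoxy member's backwards. Putting the conductor-like model of toluene in place of the gas phase shifts the methoxy member's reaction energy by +0.4 kcal/mol and the methyl member's by +0.1 kcal/mol; with its sign, the difference is -0.8 kcal/mol before and -1.1 kcal/mol after the change, 0.3 kcal/mol apart. The count for this class covers 149 pairs built from 178 reactions: a reaction energy shifts by 0.7 kcal/mol in the median, a difference by 0.4 kcal/mol (sizes only); eight in ten differences change by 0.6 kcal/mol at most; a lower member can be named in the gas phase in 101 pairs: in the conductor-like model of toluene the same member is lower in 92, the other in none, and the call is too close in 9; this pair is one of the pairs counted for the class. In the case of one more pair from this class, estimate the difference in the conductor-like model of toluene by the one in the gas phase; eight times out of ten the two lie within 0.6 kcal/mol; of the 101 ranked pairs the ranking survives in 92; single reaction energies are shifted more, but less than twice as much: 0.7 kcal/mol against 0.4 kcal/mol in the median; what is measured is the change of medium, not the error of the continuum model. For this pair the rule is off by 0.3 kcal/mol, a miss within the 0.6 kcal/mol that covers eight pairs in ten; the call is too close in the gas phase; in the conductor-like model of toluene the lower reaction energy belongs to the methyl member.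

How often such an estimate holds was counted on some computed cases of the class; for further cases it may hold less often.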